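The ester `[O:3]=[C:6]([O:1][CH2:7][CH:5]1CCCC1)C(F)(F)F` carries a trifluoromethyl group on its carbonyl carbon, C6, and a cyclopentylmethyl group on its single-bonded oxygen, O1. With labels on the reacting atoms, the step is drawn as `FC(F)(F)[C:6](=[O:3])[O:1][CH2:7][CH:5]1CCCC1>>FC(F)(F)[C:6]([OH:3])=[O:1].C1CC[C:5](=[CH2:7])C1`. As drawn, from left to right, this step is an ester pyrolysis (syn elimination of an acid from a carboxylic or carbonic ester).

Start at the acid end of the ester. C6 bears three groups: the trifluoromethyl group, with its three fluorines on one carbon, the carbonyl oxygen O3, and O1. On the alcohol end, O1 is bonded to C7, a methylene carbon with two hydrogens. C7 is bonded to C5, which belongs to a saturated five-membered ring. C5 bears one hydrogen, H5, and its two remaining bonds run to methylene carbons of that ring. The other ring carbons carry hydrogens alone, and no further group sits on C5 or C7.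

Two bonds break in this step: H5-C5 and C7-O1. One bond forms: H5-O3, which puts the hydrogen from C5 on the carbonyl oxygen. C5-C7 rises to a double bond. O1-C6 rises to a double bond, and C6-O3 drops to a single bond. At the saddle point the reacting atoms form a ring of six atoms: H5, O3, C6, O1, C7 and C5. Two molecules come out of the step: the acid `[O:1]=[C:6]([OH:3])C(F)(F)F`, with a new hydroxyl group at O3, and the alkene `[CH2:7]=[C:5]1CCCC1`, with a methylene end on C5.

Counted from the reactant at its lowest located minimum: electronic energies, gas phase, geometries from B3LYP-D3(BJ)/def2-SVP throughout. This step's barrier is 46.2 kcal/mol at B3LYP-D3(BJ)/def2-SVP and 44.5 kcal/mol at B3LYP-D3(BJ)/def2-TZVP: it moves by -1.7 kcal/mol. Eight of ten of the 151 steps of its class computed alike show a move between -1.7 kcal/mol and 0.0 kcal/mol, with a median of -1.1 kcal/mol: this step lies at the lower edge of that span. Add the class's median to a barrier at B3LYP-D3(BJ)/def2-SVP: in eight of ten or more of these steps the sum lay within 1.1 kcal/mol of the barrier at B3LYP-D3(BJ)/def2-TZVP; on a next step of the class allow for as much. On this step itself 46.2 kcal/mol with the median added gives 45.1 kcal/mol, 0.6 kcal/mol from the 44.5 kcal/mol at B3LYP-D3(BJ)/def2-TZVP: within that allowance; taken as it is, the barrier at B3LYP-D3(BJ)/def2-SVP misses that at B3LYP-D3(BJ)/def2-TZVP by 1.7 kcal/mol; this step is itself among the 151 steps counted.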